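`C[Si](C)(C)O/[C:2](=[CH:7]/[CH-:8][N+:6]#[C:10]C)[CH3:5]`

The bonds to settle are H5-C5 and H5-C10, in the reaction as drawn: `C[Si](C)(C)O/[C:2](=[CH:7]/[CH-:8][N+:6]#[C:10]C)[CH3:5]>>C[Si](C)(C)O[C:2](/[CH:7]=[CH:8]\[N:6]=[CH:10]\C)=[CH2:5]`. H5-C5 breaks and H5-C10 forms.

The step drawn here, read from left to right, is a [1,6] shift of hydrogen from a methyl group, cis to the dipole on the far carbon of the vinyl group, to the nitrile carbon of a C-vinyl nitrile ylide, giving a 2-azatriene.

Which atoms take part? H5 starts on C5, the methyl carbon attached to C2, and ends on C10, which carries a methyl group of its own. C2 also bears the trimethylsilyloxy group. The chain from C5 to C10 runs through C2, C7, C8 and N6, with a formal negative charge on C8 and a formal positive charge on N6.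

What happens along that chain? The drawing shows a new pattern of bonds: C5-C2 rises to a double bond, C2-C7 drops to a single bond, C7-C8 rises to a double bond, and N6-C10 drops from a triple to a double bond.

How many stages does the path have? The path runs in one stage.

How long are the two bonds to H5 at the saddle point? The optimised structure has lengths of 1.45 Å for H5-C10 and 1.30 Å for H5-C5 at the transition state. The two ends of the path supply the reference values, an H5-C5 distance of 1.10 Å at the reactant end of the path and an H5-C10 distance of 1.11 Å at the product end of the path.

How far has each bond come? By bond order is meant the Wiberg bond order in the IAO basis, by charge the IAO charge, at B3LYP-D3(BJ)/def2-SVP. The bond being broken stands at an H5-C5 bond order of 0.54 at the transition state, and the bond being formed at an H5-C10 bond order of 0.39. In terms of progress, H5-C5 has made 43% of its change in bond order, and H5-C10 has made 42% of its change in bond order. H5-C5 and H5-C10 are about equally far along at the transition state, with a synchronicity of 0.99 at the transition state.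

And the chain at this same point? The saddle point carries a C5-C2 bond order of 1.23 at the transition state, a C2-C7 bond order of 1.45 and a C7-C8 bond order of 1.32.

Does the charge on the migrating hydrogen change on the way across? The calculation has a charge of 0.14 e on H5 at the reactant end of the path and a charge of 0.13 e on H5 at the transition state.

Where between reactant and product does the saddle point lie? This is a central transition state.

How high is the climb to it? The level is M06-2X/def2-TZVP//B3LYP-D3(BJ)/def2-SVP in the gas phase, the energies are given in free energy (harmonic, 1 atm) and a barrier is counted from the minimum at the reactant end of the path, unless something else is named. The climb comes out as a barrier of 13.1 kcal/mol above the minimum at the reactant end of the path, in free energy (harmonic, 1 atm) at M06-2X/def2-TZVP//B3LYP-D3(BJ)/def2-SVP in the gas phase.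

Where does the step end? Its product is `C=C(/C=C\N=C\C)O[Si](C)(C)C`, and for this step the calculation gives a reaction energy of -20.6 kcal/mol between the minima at the two ends of the path, in free energy (harmonic, 1 atm) at M06-2X/def2-TZVP//B3LYP-D3(BJ)/def2-SVP in the gas phase.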